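The forecaster's first look went to the step as drawn: `C=C/[CH:1]=[C:7](c1cccc(F)c1)\[CH:4]=[CH:6]/[CH3:3]>>C=C[CH2:1]/[C:7](c1cccc(F)c1)=[CH:4]\[CH:6]=[CH2:3]`.

As drawn, from left to right, this step is a [1,5]-sigmatropic hydrogen shift.

What can be read off the drawing? C3 is the terminal methyl carbon of the chain and carries H3. C1 carries the vinyl group, and C7 carries the fluorophenyl ring. The bond H3-C1 forms and H3-C3 breaks. C3-C6 and C4-C7 rise to double bonds, while C6-C4 and C7-C1 drop to single bonds.

What shape should the crossing take? The forecaster pictured the chain C1, C7, C4, C6, C3 closing into a cyclic transition state. It expected H3 to bridge the two ends of that ring.

What would the crossing cost? The forecaster reasoned that a concerted, neutral step should build up no charge. It expected modest substituent effects. The forecaster thought that the barrier should depend mainly on two costs: bending the chain into a nearly planar cyclic arrangement and stretching H3-C3. The fluorophenyl ring on C7 should stabilise the transition state about as much as the reactant. That ring should neither raise nor lower the barrier much.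

Which way should the transition state lean? The forecaster reasoned that the whole carbon chain of the reactant, apart from the terminal methyl, should be one conjugated array that includes the vinyl group and the fluorophenyl ring. It thought that a saturated C1 in the product would interrupt this array. The forecaster concluded that the product should be higher in energy than the reactant. It reasoned that an uphill step should shift the transition state toward the product. The forecaster expected H3-C1 to be shorter than H3-C3, with both in the range of a hydrogen shared between two carbons. That asymmetry should make the transition state late.

Now to the calculation, and first to the height of the climb. Energies are given in electronic energy at M06-2X/def2-TZVP//B3LYP-D3(BJ)/def2-SVP in the gas phase, unless something else is named, and a barrier is counted from the reactant at its lowest located minimum. The barrier in electronic energy above the reactant at its lowest located minimum in the gas phase, always with the saddle point and the minima on both sides as optimised at B3LYP-D3(BJ)/def2-SVP, comes to 37.6 kcal/mol at B3LYP-D3(BJ)/def2-SVP, 39.1 kcal/mol at B3LYP-D3(BJ)/def2-TZVP, 40.5 kcal/mol at M06-2X/6-31G(d), 40.6 kcal/mol at ωB97X-D/def2-TZVP and 40.9 kcal/mol at M06-2X/def2-TZVP. The blind forecast of 40.0 kcal/mol for the barrier in electronic energy above the reactant at its lowest located minimum at M06-2X/def2-TZVP//B3LYP-D3(BJ)/def2-SVP in the gas phase lies 0.9 kcal/mol under the calculated value and counts as a hit.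

What separates the two ends of the step? For the step as a whole, the calculation arrives at a reaction energy of 4.8 kcal/mol in electronic energy between the separate, relaxed molecules of the two sides at M06-2X/def2-TZVP//B3LYP-D3(BJ)/def2-SVP in the gas phase.

Where does the hydrogen stand at the top? The saddle point on this path has a single imaginary frequency of 1549i cm-1. The forming bond shows an H3-C1 distance of 1.10 Å at the product end of the path and an H3-C1 distance of 1.46 Å at the transition state. The forecast of 1.39 Å for H3-C1 is 0.07 Å shorter than the calculated value and counts as a hit. The breaking bond shows an H3-C3 distance of 1.10 Å at the reactant end of the path and an H3-C3 distance of 1.41 Å at the transition state. The forecast of 1.47 Å for H3-C3 is 0.06 Å longer than the calculated value and counts as a hit. H3-C1 at the transition state, 1.46 Å, is longer than H3-C3, 1.41 Å.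

How far have the bonds come at that point? By bond order is meant the Wiberg bond order in the IAO basis, by charge the IAO charge, at B3LYP-D3(BJ)/def2-SVP. The optimised structure has an H3-C1 bond order of 0.43 at the transition state and an H3-C3 bond order of 0.47. Along the chain stand a C3-C6 bond order of 1.41 and a C4-C7 bond order of 1.44. Beside them come a C6-C4 bond order of 1.42 and a C7-C1 bond order of 1.25. H3-C1 has covered 47% of the way to its product bond order, and H3-C3 has covered 51% of the way to its product bond order. The two forming and breaking bonds have made 49% of their change in bond order on average. The blind forecast that the transition state would be late does not hold: the saddle point is central.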